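Which bonds are made and broken in `C[CH:7]=[N+:5]=[N-:2].COC(=O)[C:4]1=[CH:6]C(=O)C=CC1=O>>COC(=O)[C@:4]12C(=O)C=CC(=O)[C@H:6]1[C@H:7](C)[N:5]=[N:2]2`, and how high is the barrier of this step?

As drawn, from left to right, this step is a 1,3-dipolar cycloaddition of a diazo compound to an alkene.

The bonds to be made are C7-C6 and N2-C4; these two bonds form, and none breaks. C7-N5 drops to a single bond, and C6-C4 drops to a single bond. One molecule, `C[CH:7]=[N+:5]=[N-:2]`, is diazoethane: a chain of C7, N5 and N2 in which C7 carries a methyl group and one hydrogen, N5 carries the formal positive charge and the terminal N2 the formal negative charge. The other molecule, `COC(=O)[C:4]1=[CH:6]C(=O)C=CC1=O`, is a six-membered ring with two ketone groups set opposite each other and two carbon-carbon double bonds. C6-C4 is the reacting double bond: C4 carries the methyl ester group and stands next to one ketone carbon, while C6 carries a hydrogen and stands next to the other ketone carbon. The remaining ring double bond carries one hydrogen on each of its carbons.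

The product, `COC(=O)[C@:4]12C(=O)C=CC(=O)[C@H:6]1[C@H:7](C)[N:5]=[N:2]2`, has a new five-membered ring of C4, C6, C7, N5 and N2, fused to the six-membered ring along C6-C4 and holding a nitrogen-nitrogen double bond. C4 is now a quaternary carbon bearing the ester group and N2; C6 bears its hydrogen and C7; C7 bears the methyl group, its hydrogen and N5. All three carbons are stereocentres as drawn, the two formal charges are gone, and both ketone groups remain.

On geometries from B3LYP-D3(BJ)/def2-SVP throughout: electronic energies in the gas phase, with barriers from the complex of the two partners. A complex of the two molecules lies 11.7 kcal/mol below them at B3LYP-D3(BJ)/def2-SVP, and the saddle point 5.8 kcal/mol below them: counted from the separated molecules the barrier would be negative, so the barriers here count from the complex. The depth of the complex is no sharp number here: in a double-zeta basis close partners borrow each other's basis functions, and that lowers both the complex and the transition state by a few kcal/mol against the separated molecules.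

Between B3LYP-D3(BJ)/def2-SVP and ωB97M-V/def2-TZVP this step's barrier moves by -0.4 kcal/mol: from 5.9 kcal/mol to 5.5 kcal/mol. That move has a median of +2.0 kcal/mol in its class (674 steps computed alike) and runs from +1.0 kcal/mol to +3.0 kcal/mol in eight of ten: this step lies under the lower end of that span. For a next step of this class computed alike: add the class's median to the barrier at B3LYP-D3(BJ)/def2-SVP and allow for 1.0 kcal/mol: in eight of ten or more of these steps the sum lay that near the barrier at ωB97M-V/def2-TZVP. For this step the sum did not come within the allowance: 7.9 kcal/mol, 2.4 kcal/mol from its barrier at ωB97M-V/def2-TZVP; with nothing added the two barriers lie 0.4 kcal/mol apart; this step is one of the 674 steps counted.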